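`CC(C)CS(=O)(=O)[N:2]=[S@:5](C)[CH2:4][CH:3]=[CH2:9]`

The bond C9-N2 has to form and the bond C4-S5 has to break in `CC(C)CS(=O)(=O)[N:2]=[S@:5](C)[CH2:4][CH:3]=[CH2:9]>>CC(C)CS(=O)(=O)[N:2]([CH2:9][CH:3]=[CH2:4])[S:5]C`. Read from the left, S5 carries a methyl group, the three-carbon chain through C4 and a double bond to N2, and N2 in turn bears the sulfonyl group with its isobutyl chain. Read from the right, N2 holds three single bonds, to the sulfonyl sulfur, to S5 and to C9, and S5 keeps its methyl group. The chain of C4, C3 and C9 thus changes the end by which it is attached: on the left it hangs from sulfur by C4, on the right from nitrogen by C9. C3-C4 rises to a double bond and C9-C3 drops to a single bond. As drawn, from left to right, this step is a [2,3] rearrangement of an allyl sulfilimine to an N-allyl sulfenamide.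

How high is the saddle point between these two structures? From which point on the path is that height counted? What becomes of the number when the level of theory changes on the same geometries, and what when a solvent model surrounds the molecule?

Energies are given in electronic energy at ωB97M-V/def2-TZVP//B3LYP-D3(BJ)/def2-SVP in the gas phase and a barrier is counted from the reactant at its lowest located minimum, unless something else is named. The calculation places the saddle point at a barrier of 18.8 kcal/mol in electronic energy above the reactant at its lowest located minimum at ωB97M-V/def2-TZVP//B3LYP-D3(BJ)/def2-SVP in the gas phase. The path itself offers a second starting point, and from that zero the saddle point stands at a barrier of 18.8 kcal/mol in electronic energy above the minimum at the reactant end of the path at ωB97M-V/def2-TZVP//B3LYP-D3(BJ)/def2-SVP in the gas phase.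

The level of theory comes next. On the geometries optimised at B3LYP-D3(BJ)/def2-SVP, the saddle point's and those of the minima on both sides, the barrier in electronic energy above the reactant at its lowest located minimum in the gas phase comes to 9.4 kcal/mol at B3LYP-D3(BJ)/def2-SVP, 13.8 kcal/mol at M06-2X/6-311+G(d,p), 17.9 kcal/mol at M06-2X/def2-TZVP, 12.3 kcal/mol at PBE0-D3(BJ)/def2-SVP and 18.8 kcal/mol at ωB97M-V/def2-TZVP. Each comparison can be put against the level of the geometries themselves. In the case of the hybrid functional with the same basis set, going from B3LYP-D3(BJ)/def2-SVP to PBE0-D3(BJ)/def2-SVP//B3LYP-D3(BJ)/def2-SVP, in electronic energy in the gas phase, raises the barrier, counted from the reactant at its lowest located minimum, by 2.9 kcal/mol. For the first of the two other comparisons, going from B3LYP-D3(BJ)/def2-SVP to M06-2X/6-311+G(d,p)//B3LYP-D3(BJ)/def2-SVP, in electronic energy in the gas phase, raises the barrier, counted from the reactant at its lowest located minimum, by 4.4 kcal/mol. For the second, going from B3LYP-D3(BJ)/def2-SVP to M06-2X/def2-TZVP//B3LYP-D3(BJ)/def2-SVP, in electronic energy in the gas phase, raises the barrier, counted from the reactant at its lowest located minimum, by 8.5 kcal/mol.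

The surrounding medium comes last, with two continuum models for each of two solvents. For the first model of the first solvent, the barrier, counted from the reactant at its lowest located minimum, rises by 2.4 kcal/mol on the way from the gas phase into a conductor-like polarizable continuum model of acetonitrile, at B3LYP-D3(BJ)/def2-SVP, in electronic energy. With the second model of that solvent, the barrier, counted from the reactant at its lowest located minimum, rises by 1.8 kcal/mol on the way from the gas phase into the SMD (solvation model based on density) continuum model of acetonitrile, at B3LYP-D3(BJ)/def2-SVP, in electronic energy. The other solvent gives a pair of its own, and in its first model the barrier, counted from the reactant at its lowest located minimum, rises by 1.3 kcal/mol on the way from the gas phase into a conductor-like polarizable continuum model of toluene, at B3LYP-D3(BJ)/def2-SVP, in electronic energy. In its second model, the barrier, counted from the reactant at its lowest located minimum, moves by 0.4 kcal/mol on the way from the gas phase into the SMD (solvation model based on density) continuum model of toluene, at B3LYP-D3(BJ)/def2-SVP, in electronic energy: the two values count as about the same.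

Where does the step lead? The step has a -15.4 kcal/mol reaction energy in electronic energy between the minima at the two ends of the path at ωB97M-V/def2-TZVP//B3LYP-D3(BJ)/def2-SVP in the gas phase. The path shows a -23.0 kcal/mol reaction energy in electronic energy between the minima at the two ends of the path at B3LYP-D3(BJ)/def2-SVP in the gas phase.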